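In `O=C(c1ccc([C:2]#[N+:3][S-:6])cc1)C(F)(F)F.Br[C:8]#[CH:4]>>O=C(c1ccc(-[c:2]2[n:3][s:6][c:8](Br)[cH:4]2)cc1)C(F)(F)F`, a para-disubstituted benzene ring sits on C2, while bromine and hydrogen sit on the two alkyne carbons, C8 and C4. The step drawn here, read from left to right, is a 1,3-dipolar cycloaddition of a nitrile sulfide to an alkyne.

One reactant, `O=C(c1ccc([C:2]#[N+:3][S-:6])cc1)C(F)(F)F`, holds a chain of three reacting atoms, C2, N3 and S6, attached to the benzene ring through C2. As drawn, C2 and N3 share a triple bond, N3 carries a formal positive charge, and S6, at the end of the chain, carries a formal negative charge. Para to C2, the ring bears a trifluoroacetyl group: a carbonyl carbon bonded to the ring, to oxygen and to a trifluoromethyl group. No bond in this group changes in the step.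

The other reactant, `[CH:4]#[C:8]Br`, is bromoacetylene. Its carbons C8 and C4 share a triple bond; C8 bears bromine and C4 bears hydrogen. The two ends of the alkyne therefore differ, and so do the two ends of the three-atom chain. The pairing as drawn is specific: the carbon end of the chain meets the hydrogen-bearing alkyne carbon, and the sulfur end meets the bromine-bearing one. C2-C4 is a new bond and S6-C8 is a new bond. Two bonds form and none breaks, so every atom of both reactants stands in the product.

The product, `O=C(c1ccc(-[c:2]2[cH:4][c:8](Br)[s:6][n:3]2)cc1)C(F)(F)F`, contains one new ring, a five-membered isothiazole. The ring runs C2, N3, S6, C8, C4 and carries no formal charges. C2-N3 and C4-C8, each triple as drawn in its reactant, are now ring bonds. C2 bears the benzene ring, C4 its hydrogen, C8 its bromine, and N3 no substituent.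

Counted from the separated molecules; in this class two molecules meet at the saddle point; all at B3LYP-D3(BJ)/def2-SVP, geometries and harmonic frequencies too, as ideal gases at 298.15 K and 1 atm each. From electronic to Gibbs free energy a barrier adds three changes: zero-point energy, thermal enthalpy, and entropy times minus the temperature. 8.1 kcal/mol in electronic energy, 19.0 kcal/mol in free energy: a correction of +10.9 kcal/mol. The entropy term alone comes to +10.9 kcal/mol: at the saddle point two molecules move as one unit, and free motion has turned into vibration. Four in five of 337 counted reactions of the class show a correction from +10.6 kcal/mol to +13.8 kcal/mol, median +12.0 kcal/mol; here it lies inside that range. For a further reaction of the class: its electronic barrier plus 12.0 kcal/mol, margin 1.8 kcal/mol: enough in at least four of five counted reactions. 8.1 kcal/mol plus 12.0 kcal/mol makes 20.1 kcal/mol; computed: 19.0 kcal/mol; the gap, 1.1 kcal/mol, lies inside the margin.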